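`O=S(=O)(c1ccccc1)[CH:4]=[N+:3]=[N-:2].N#CC[C:6]#[CH:1]>>N#CC[C:6]1=[CH:1][N:2]=[N:3][C@H:4]1S(=O)(=O)c1ccccc1`

`CC(C)(C)[CH:4]=[N+:3]=[N-:2].N#CC[C:6]#[CH:1]>>CC(C)(C)[C@@H:4]1[N:3]=[N:2][CH:1]=[C:6]1CC#N`

One class holds both reactions shown: taken from left to right as drawn, either one is a 1,3-dipolar cycloaddition of a diazo compound to an alkyne.

Both reactions share one alkyne, `N#CC[C:6]#[CH:1]`, and one diazo unit, with C4, N3 and N2 in a row. In the alkyne, C1 is the terminal carbon carrying hydrogen, and C6 is the internal carbon, joined to a methylene carbon that bears the cyano group. On the left-hand side of the phenylsulfonyl member, this alkyne stands beside the diazo compound `O=S(=O)(c1ccccc1)[CH:4]=[N+:3]=[N-:2]`; on the left-hand side of the tert-butyl member, it stands beside the diazo compound `CC(C)(C)[CH:4]=[N+:3]=[N-:2]`. Each diazo compound is drawn with C4 doubly bonded to N3, a positive formal charge on N3 and a negative one on N2. The right-hand side of each member is one molecule: `N#CC[C:6]1=[CH:1][N:2]=[N:3][C@H:4]1S(=O)(=O)c1ccccc1` for the phenylsulfonyl member and `CC(C)(C)[C@@H:4]1[N:3]=[N:2][CH:1]=[C:6]1CC#N` for the tert-butyl member. In each, a ring of five atoms runs C4, N3, N2, C1, C6. That ring holds two bonds absent from the left-hand side: C4-C6 and N2-C1. C4-N3 drops to a single bond, and the triple bond C6-C1 is gone, with a double bond between those atoms on the right-hand side. The formal charges on N3 and N2 are gone as well. The changed group is the one on C4, phenylsulfonyl in one member and tert-butyl in the other. C4 is an atom whose bonds change, and on both sides of each reaction the group sits directly on it, attached through sulfur in the phenylsulfonyl member and through a quaternary carbon in the tert-butyl member.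

Reaction energies are ranked with their signs, the more negative being the lower, and not ranked at 1.0 kcal/mol or less apart; right-hand side less left-hand side, taken between the separate, relaxed molecules of the two sides: that is either member's reaction energy; the structures of reactants and products were optimised once, at B3LYP-D3(BJ)/def2-SVP, and both levels use them; gas phase and electronic energy are common to the four reaction energies.

At B3LYP-D3(BJ)/def2-SVP, -60.8 kcal/mol is computed as the reaction energy of the phenylsulfonyl member, -58.3 kcal/mol as that of the tert-butyl member: a difference of 2.5 kcal/mol, and the phenylsulfonyl member lies lower.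

The phenylsulfonyl member has a reaction energy of -52.4 kcal/mol at B3LYP-D3(BJ)/def2-TZVP, the tert-butyl member one of -52.4 kcal/mol; the two are the same to the tenth: too close to call.

The tert-butyl member's reaction energy less the phenylsulfonyl member's equals the energy of an exchange on paper, in which the tert-butyl member's reaction runs forwards and the phenylsulfonyl member's backwards.

The step from B3LYP-D3(BJ)/def2-SVP to B3LYP-D3(BJ)/def2-TZVP changes the reaction energy of the phenylsulfonyl member by +8.4 kcal/mol and that of the tert-butyl member by +5.9 kcal/mol; that takes the difference from +2.5 kcal/mol to 0.0 kcal/mol: a change of 2.5 kcal/mol.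

Within the class (566 counted pairs from 491 reactions), by size, reaction energies shift by 5.3 kcal/mol in the median and differences change by 0.6 kcal/mol; eight in ten differences change by no more than 1.2 kcal/mol; a lower member is named at B3LYP-D3(BJ)/def2-SVP in 448 pairs; at B3LYP-D3(BJ)/def2-TZVP that member stays lower in 390, gives way in 3, and the call is too close in 55; this pair is one of the pairs counted for the class.

On a further pair from this class, take the difference as it stands at B3LYP-D3(BJ)/def2-SVP and use that value at B3LYP-D3(BJ)/def2-TZVP: eight pairs out of ten stay within 1.2 kcal/mol; the ranking is kept in 390 of 448 ranked pairs; single reaction energies are shifted at least twice as much, 5.3 kcal/mol against 0.6 kcal/mol in the median; the accuracy of either level is not what these counts test.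

The rule, applied to this pair, misses by 2.5 kcal/mol, outside the 1.2 kcal/mol allowed; the phenylsulfonyl member lies lower at B3LYP-D3(BJ)/def2-SVP, while at B3LYP-D3(BJ)/def2-TZVP no lower member can be named.

How often such an estimate holds was counted on some computed cases of the class; for further cases it may hold less often.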